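`C[C:3]1=[C:5](C(F)(F)F)[C:9](=[O:6])[C:4](=[O:1])[O:2]1>>C[C:3]([C:5](C(F)(F)F)=[C:9]=[O:6])=[O:2].[C-:4]#[O+:1]`

`C[C:3]1=[C:5](C=O)[C:9](=[O:6])[C:4](=[O:1])[O:2]1>>C[C:3]([C:5](C=O)=[C:9]=[O:6])=[O:2].[C-:4]#[O+:1]`

As drawn, from left to right, either reaction is a loss of carbon monoxide from a furan-2,3-dione to an alpha-oxoketene.

The ring is the same in the trifluoromethyl member and the formyl member: five atoms, with O2 joined to C3 and C4, a carbon-carbon double bond between C3 and C5, and two neighbouring ring carbonyls, C9 with O6 and C4 with O1. A methyl group sits on C3 in each. The drawn change is also the same. O2-C4 breaks and C4-C9 breaks, and no new bond forms between atoms that were apart. The ring opens, C4-O1 rises to a triple bond, and C4 leaves with O1 as carbon monoxide, the one product common to both reactions. In the other product, O2-C3 rises to a double bond, C5-C3 drops to a single bond and C9-C5 rises to a double bond. This gives a ketene unit running from C5 through C9 to O6, with C3 now a ketone carbon that carries the methyl group. The one change between the members is the group on C5: the trifluoromethyl member has a trifluoromethyl group there, the formyl member a formyl group. C5 breaks no bond as drawn. It stands next to C9, one end of the breaking C4-C9 bond, and it keeps its group in the product.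

Electronic energy and the level B3LYP-D3(BJ)/def2-SVP hold for every barrier here; either member's barrier starts from the reactant at its lowest located minimum; the energies in both media rest on the geometries optimised in the gas phase; no lower barrier is named where the two lie within 1.0 kcal/mol.

For the trifluoromethyl member the barrier in the gas phase is 28.3 kcal/mol, for the formyl member it is 26.6 kcal/mol: the two lie 1.7 kcal/mol apart, and the formyl member has the lower barrier.

In a conductor-like polarizable continuum model of toluene the calculation gives 30.5 kcal/mol for the trifluoromethyl member and 28.4 kcal/mol for the formyl member; between the two lies a gap of 2.1 kcal/mol, the formyl member being the lower.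

Set against the gas phase, the conductor-like model of toluene moves the trifluoromethyl member's barrier by +2.2 kcal/mol and the formyl member's by +1.8 kcal/mol; with its sign, as the formyl member's barrier less the trifluoromethyl member's, the gap reads -1.7 kcal/mol and then -2.1 kcal/mol: a move of 0.4 kcal/mol.

Over 345 counted pairs, made of 238 reactions of this class, 1.6 kcal/mol is the median size of a barrier's move and 0.2 kcal/mol that of a gap's; eight of ten gaps move by 0.5 kcal/mol or less; counted over the 196 pairs whose gap is called in the gas phase: the same order in the conductor-like model of toluene in 185, the other order in none, too close to call in 11; this pair is one of those counted.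

As for a further pair of this class, what the gap is in the gas phase serves as the estimate in the conductor-like model of toluene, and 0.5 kcal/mol is what eight of ten keep within; a single barrier is another matter: its median move, 1.6 kcal/mol, is at least twice the gap's, 0.2 kcal/mol; the 0.5 kcal/mol comes from the spread of the gaps' moves and holds nothing of the error of the continuum model.

With 0.4 kcal/mol, the move of this pair's gap lies within the 0.5 kcal/mol that eight of ten keep; the formyl member has the lower barrier in the gas phase and in the conductor-like model of toluene alike: the order holds.

How often such an estimate holds was counted on some computed cases of the class; for further cases it may hold less often.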